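`C[B@@H-:4](c1ccccc1)[N+:1](C)=[CH2:7]`

H4-C7 has to be made and B4-H4 has to be broken in `C[B@@H-:4](c1ccccc1)[N+:1](C)=[CH2:7]>>C[B:4](c1ccccc1)[N:1](C)[CH3:7]`. The step drawn here, read from left to right, is a hydride shift from boron to carbon in the Lewis adduct of a borane and an imine. The step starts from the Lewis adduct of the borane and the imine, and the B-N bond stays; the saddle point and the path are computed here for that adduct alone, in the gas phase. In the reactant, B4 carries four groups: a methyl group, a phenyl ring, the hydrogen H4 and the nitrogen N1. The drawing gives B4 a formal negative charge. N1 carries the formal positive charge and has three neighbours: B4, a methyl group and the methylene carbon C7, which is joined to N1 by a double bond. C7 has two hydrogens in the reactant and stands at the end of that double bond. C7-N1 drops to a single bond in the same step. What is new in the product is the H4-C7 bond, which makes C7 a methyl carbon with three hydrogens and gives N1 two methyl groups beside B4. B4 now has three groups around it, and both B4 and N1 are drawn neutral. Counted from the reactant at its lowest located minimum: electronic energies, gas phase, geometries from B3LYP-D3(BJ)/def2-SVP throughout. 29.6 kcal/mol at B3LYP-D3(BJ)/def2-SVP, 29.3 kcal/mol at ωB97M-V/def2-TZVP: this step's barrier moves by -0.3 kcal/mol between the two. Over 108 steps of the class, computed alike, that change has a median of -0.6 kcal/mol; its middle eight tenths run from -1.8 kcal/mol to +0.3 kcal/mol: this step lies inside that span. The class moves by -0.6 kcal/mol in the median, by less than its allowance; on a single step the median may help or not; the ωB97M-V/def2-TZVP barrier of a next step computed alike is estimated from its B3LYP-D3(BJ)/def2-SVP barrier by adding the class's median, and 1.2 kcal/mol is the allowance: eight of ten or more of the counted steps lay inside. By themselves this step's two barriers differ by 0.3 kcal/mol; the sum with the median is 29.0 kcal/mol, 0.3 kcal/mol the distance left: within the allowance. The 108 steps counted include this step.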